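Given `C[C:5]#[N+:6][S-:2].FC(F)(F)Oc1ccc([C:4]#[N:3])cc1>>C[c:5]1[n:6][s:2][c:4](-c2ccc(OC(F)(F)F)cc2)[n:3]1`, which bonds have to be made and broken between C5, S2, C4 and N3, and what barrier does the step carry?

The step drawn here, read from left to right, is a 1,3-dipolar cycloaddition of a nitrile sulfide to a nitrile.

Two bonds have to be made: C5-N3 and S2-C4. No bond has to break outright. C5-N6 drops from a triple bond to a double bond as the structures are drawn, and N3-C4 drops from a triple bond to a double bond in the same way.

The nitrile sulfide is `C[C:5]#[N+:6][S-:2]`, a chain of the three atoms C5, N6 and S2. C5 bears a methyl group and is joined by its triple bond to N6, which carries a formal positive charge. S2, at the other end of the chain, is joined to N6 by a single bond and carries a formal negative charge.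

The nitrile is `[N:3]#[C:4]c1ccc(OC(F)(F)F)cc1`. C4 is the carbon of its cyano group and N3 is the nitrogen. C4 is attached to a benzene ring, and the ring carries a trifluoromethoxy group, bound through its oxygen, at the para position. Neither C4 nor N3 carries a formal charge.

The labels fix the pairing across the cyano group: the carbon end of the chain, C5, is joined to the nitrogen, N3, and the sulfur end, S2, is joined to the carbon, C4.

The product `C[c:5]1[n:6][s:2][c:4](-c2ccc(OC(F)(F)F)cc2)[n:3]1` has a new five-membered ring, running C5, N6, S2, C4, N3, with no formal charges. In it C5 bears the methyl group, C4 bears the benzene ring with its trifluoromethoxy group, and S2 has two ring bonds.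

In this class two molecules meet at the saddle point; level, geometries and harmonic frequencies: B3LYP-D3(BJ)/def2-SVP; ideal gases, 298.15 K, 1 atm each; barriers count from the separated molecules. A Gibbs free energy of activation adds to the electronic barrier the changes in zero-point energy, thermal enthalpy and, times minus the temperature, entropy. In electronic energy 3.3 kcal/mol, in free energy 15.8 kcal/mol: this reaction's correction comes to +12.5 kcal/mol. The entropy term alone comes to +12.1 kcal/mol: at the saddle point two molecules move as one unit, and free motion has turned into vibration. 30 reactions of the class are counted: their median correction is +12.6 kcal/mol, and four of five run from +11.7 kcal/mol to +13.9 kcal/mol; here it lies inside that range. Among these reactions a correction of +12.6 kcal/mol brought the electronic barrier to the one in free energy, within a margin of 1.3 kcal/mol, in at least four cases in five. 3.3 kcal/mol plus 12.6 kcal/mol makes 15.9 kcal/mol; computed: 15.8 kcal/mol; the gap, 0.1 kcal/mol, lies inside the margin.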